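`C/[N+:9]([CH2-:6])=[CH:7]/C#N.N#C[C:5]#[CH:4]`

The question is which bonds change between which atoms in the reaction below, and what barrier the calculation gives for the step. A cyano group sits on C7 of the first molecule and a second cyano group on C5 of the other, as drawn in `C/[N+:9]([CH2-:6])=[CH:7]/C#N.N#C[C:5]#[CH:4]>>C[N:9]1[CH2:6][CH:4]=[C:5](C#N)[C@H:7]1C#N`. The step drawn here, read from left to right, is a 1,3-dipolar cycloaddition of an azomethine ylide to an alkyne.

In the ylide, `[CH2-:6]/[N+:9](C)=[CH:7]\C#N`, the three atoms C6, N9 and C7 make up the reacting chain. C6 is a methylene end with a formal negative charge. N9 carries the formal positive charge and a methyl group. C7 bears one hydrogen beside its cyano group. As drawn, N9 is joined to C7 by a double bond and to C6 by a single bond. In the alkyne, `[CH:4]#[C:5]C#N`, C4 and C5 are the two carbons of the triple bond. C4 is the terminal carbon and bears one hydrogen; C5 carries the cyano group and has no hydrogen.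

Each end of the chain meets one end of the triple bond. C7-C5 forms and joins the two cyano-bearing carbons. C6-C4 forms and joins the methylene end to the terminal carbon. Two bonds form and none breaks. C5-C4 is a triple bond in the alkyne and a double bond in the product. The drawn double bond between the nitrogen and its cyano-bearing neighbour becomes a single bond, and both formal charges are gone. The product, `C[N:9]1[CH2:6][CH:4]=[C:5](C#N)[C@H:7]1C#N`, holds a five-membered ring of four carbons and one nitrogen. In that ring C7 is a stereocentre as drawn, and C5 keeps its cyano group on the new double bond.

Gas phase, electronic energies, barriers from the complex of the two partners; the geometries come from B3LYP-D3(BJ)/def2-SVP. Counted from the separated molecules this step's barrier at M06-2X/def2-TZVP is 0.2 kcal/mol: the two first bind to a complex 4.7 kcal/mol below them, and it is from that complex that the climb to the saddle point starts; so the barriers here count from it. At M06-2X/def2-TZVP this step's barrier is 4.9 kcal/mol, at ωB97M-V/def2-TZVP 4.6 kcal/mol: a move by -0.3 kcal/mol. For that change the class's median is -0.5 kcal/mol over 137 steps computed alike; eight of ten lie between -0.9 kcal/mol and -0.2 kcal/mol; this step lies inside that span. A next step of this class computed alike: its barrier at M06-2X/def2-TZVP plus the class's median, give or take 0.4 kcal/mol, is what to expect at ωB97M-V/def2-TZVP: it held in eight of ten or more of these steps. For this step the sum is 4.4 kcal/mol and the barrier at ωB97M-V/def2-TZVP 4.6 kcal/mol: 0.2 kcal/mol apart, within the allowance; taken as it is, the barrier at M06-2X/def2-TZVP misses that at ωB97M-V/def2-TZVP by 0.3 kcal/mol; this step is itself among the 137 steps counted.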